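Two bonds have to be made in `CS(=O)(=O)[N:4]=[N+:8]=[N-:2].CN(C)[C:9]#[C:1]C>>CN(C)[c:9]1[n:2][n:8][n:4](S(C)(=O)=O)[c:1]1C`: N4-C1 and N2-C9. No bond is drawn as broken. The azide brings its terminal nitrogen N2 and the nitrogen N4, which carries the methanesulfonyl group; the central nitrogen N8 bears the formal positive charge and N2 the formal negative charge. The alkyne brings the two carbons of its triple bond C1-C9, where C9 carries the dimethylamino group and C1 a methyl group. N4 therefore ends up bonded to the methyl-bearing carbon, and N2 to the amino-bearing carbon. The atoms N4, N8, N2, C9 and C1 make up a five-membered ring in the product, and the bonds N8-N2 and C1-C9 both remain as members of that ring.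

The step drawn here, read from left to right, is a 1,3-dipolar cycloaddition of an azide to an alkyne.

The saddle point and the minima on both sides were optimised at B3LYP-D3(BJ)/def2-SVP in gas phase, and each further level is a single point on those geometries. How high does each level place this saddle point, and what energy separates the two ends of the path? What follows is electronic energy at B3LYP-D3(BJ)/def2-SVP in the gas phase, with each barrier counted from the complex of the two partners, wherever nothing else is named. The geometry's own level assigns the step a barrier that comes to 24.9 kcal/mol in electronic energy above the complex of the two partners at B3LYP-D3(BJ)/def2-SVP in the gas phase. As a single point, the next level gives the step a barrier that comes to 24.8 kcal/mol in electronic energy above the complex of the two partners at PBE0-D3(BJ)/def2-SVP//B3LYP-D3(BJ)/def2-SVP in the gas phase. The remaining level, a single point too, comes out with a barrier that comes to 27.1 kcal/mol in electronic energy above the complex of the two partners at ωB97X-D/6-311+G(d,p)//B3LYP-D3(BJ)/def2-SVP in the gas phase.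

Now the two ends of the path, with the ring closed on one side and the separate triple bond and azide unit on the other. The geometry's own level assigns a -59.3 kcal/mol reaction energy in electronic energy between the minima at the two ends of the path at B3LYP-D3(BJ)/def2-SVP in the gas phase. The next level gives a -68.7 kcal/mol reaction energy in electronic energy between the minima at the two ends of the path at PBE0-D3(BJ)/def2-SVP//B3LYP-D3(BJ)/def2-SVP in the gas phase. The remaining level comes out with a -63.9 kcal/mol reaction energy in electronic energy between the minima at the two ends of the path at ωB97X-D/6-311+G(d,p)//B3LYP-D3(BJ)/def2-SVP in the gas phase.

How large is the shift in the barrier against the geometry's own level? Going from B3LYP-D3(BJ)/def2-SVP to PBE0-D3(BJ)/def2-SVP//B3LYP-D3(BJ)/def2-SVP, in electronic energy in the gas phase, moves the barrier, counted from the complex of the two partners, by 0.1 kcal/mol: the two values count as about the same. For the remaining level, going from B3LYP-D3(BJ)/def2-SVP to ωB97X-D/6-311+G(d,p)//B3LYP-D3(BJ)/def2-SVP, in electronic energy in the gas phase, raises the barrier, counted from the complex of the two partners, by 2.2 kcal/mol.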